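I begin with what the forecaster could see. It had the two reactants, `C[C:5](N)=[CH2:2]` and `NN[CH:3]([OH:4])[NH2:9]`, and the two products, `C[C:5](N)([CH3:2])[NH2:9]` and `NN[CH:3]=[O:4]`. It had the bonds that change. It had no energy, no length, no bond order, no charge. So everything it said came from the drawings.

I read the drawings myself. C5 and C2 share a double bond in the one reactant. C5 also carries a methyl group and an amino group. In the other reactant C3 carries the hydroxyl group, O4 with H4, and the amino nitrogen N9. C3 also holds a hydrazine nitrogen. Now the changes. C2-H4 forms. C5-N9 forms. H4-O4 breaks. N9-C3 breaks. C3-O4 rises to a double bond. C5-C2 drops to a single bond. The six reacting atoms make a ring of six at the transition state. That much is bookkeeping.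

Now the forecaster's reasoning toward the barrier. The forecaster reasoned that the amino nitrogen on C5 pushes electron density onto C2. It expected C2 to be a willing acceptor of the proton-like hydrogen. It thought that the same nitrogen would steady the positive character building at C5. The forecaster argued that the hydrazine nitrogen on C3 would feed into the forming carbonyl and would help to expel N9. Both features should bring the barrier down against plainer partners. The forecaster judged that four bonds changing in one geometry would remain costly, and it thought that moving a hydrogen from oxygen to carbon would be costly in itself. Its guessed barrier came from weighing these against each other.

Next, the position of the transition state. The forecaster saw a carbonyl and a carbon-nitrogen bond gained against a pi bond and an oxygen-hydrogen bond given up, a mistaken tally that leaves out the carbon-nitrogen bond lost and the carbon-hydrogen bond gained, and it expected no strong pull to either side. It concluded that the transition state should be central.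

Then the two lengths. The forecaster pictured the hydrogen about equally shared between oxygen and carbon, so it expected C2-H4 to be stretched beyond its product value. It expected N9-C3 to be elongated but not severed.

I turn to the calculation.

The energies are electronic energies at B3LYP-D3/TZVP in the gas phase, each side as the set optimised it, each molecule on its own: the energies and the saddle point come from the RGD1 data set, which assigned the saddle point to this reaction with a trained classifier and reports no path followed from it at a DFT level. Ours are the bond orders (Wiberg, IAO basis) and the IAO charges, at B3LYP-D3(BJ)/def2-SVP on the set's geometries.

I take the hydrogen before anything else. The saddle point has C2-H4 measuring 1.14 Å at the transition state. On that distance: the forecast of 1.45 Å for C2-H4 is 0.31 Å longer than the calculated value. Its partner on the oxygen side shows up as H4-O4 measuring 1.72 Å. In bond orders I find a bond order of 0.76 for C2-H4 and a bond order of 0.14 for H4-O4.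

Now the nitrogen. The optimised geometry has N9-C3 measuring 1.56 Å. The forecast of 1.95 Å for N9-C3 is 0.39 Å longer than the calculated value. Across the ring I read C5-N9 measuring 2.43 Å. The bond orders here are a bond order of 0.83 for N9-C3 and a bond order of 0.19 for C5-N9.

How far has each bond come? For the hydrogen pair: C2-H4 has made 79% of its change in bond order, and H4-O4 has made 84% of its change in bond order. For the nitrogen pair: C5-N9 has made 19% of its change in bond order, and N9-C3 has made 17% of its change in bond order. I commit to two comparisons. At the transition state, C2-H4 is further along than C5-N9. H4-O4 is further along than N9-C3 at the transition state. The spread among the four is condensed into a synchronicity of 0.58 at the transition state. On average the four forming and breaking bonds stand at 50% of their change in bond order at the transition state. As to where the saddle point stands between the two sides, the blind forecast that the transition state would be central holds: the transition state is central.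

The energies remain. The two sides differ by a reaction energy that comes to -19.7 kcal/mol. At this level, that is a stronger pull toward the separate products than the forecaster expected. For the way back the calculation has a reverse barrier of 51.5 kcal/mol above the separate products. In the forward direction I arrive at a barrier of 31.8 kcal/mol above the separate reactants. For this height, the blind forecast of 36.0 kcal/mol for the barrier lies 4.2 kcal/mol over the calculated value.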